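`[Pd:5]<-1([c:1]2c(Cc3nc(nc(N)n3)Nc3ccc(C#N)cc3)cccc2)([Br:3])(<-[P:6](C2CCCCC2)(C2CCCCC2)C2CCCCC2)<-[CH:2](=[CH2:4]1)C(OC)=O`

Start with what sits next to the metal. Palladium, labelled Pd5, holds an aryl ring through C1, and it also holds an alkene, the pair C2 and C4, with a methyl ester on C2 and only hydrogens on C4. Here is the step: `[Pd:5]<-1([c:1]2c(Cc3nc(nc(N)n3)Nc3ccc(C#N)cc3)cccc2)([Br:3])(<-[P:6](C2CCCCC2)(C2CCCCC2)C2CCCCC2)<-[CH:2](=[CH2:4]1)C(OC)=O>>[Pd:5]1<-2(<-[P:6](C3CCCCC3)(C3CCCCC3)C3CCCCC3)(<-[c:1]3([CH2:4][C@@H:2]1C(OC)=O)[cH]2cccc3Cc1nc(Nc2ccc(cc2)C#N)nc(n1)N)[Br:3]`. In the starting complex Pd5 carries tricyclohexylphosphine and bromide. The neural network potential OrbMol v2 provided geometries and energies.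

Now follow the aryl ring away from the metal. The ring carbon next to C1 bears a methylene group, and that methylene joins a triazine ring. The triazine carries an amino group and a nitrogen-linked phenyl ring, and that phenyl ring ends in a nitrile. The whole arm stays attached through the same methylene in both drawings.

What kind of step is this? In kind, the step is an insertion of an alkene into a bond between palladium and an aryl carbon. Which atoms move? As drawn, C1-C4 forms, Pd5-C4 breaks, Pd5-C1 loosens, C2-C4 drops from a double to a single bond and Pd5-C2 goes from a dative to an ordinary single bond. Read the end drawing along the chain from Pd5 to C2, on to C4, then to C1, and you find the methyl ester still on C2.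

The drawing leaves some things open. Which ligand pairs up with which on Pd5? On Pd5, C1 lies opposite Br3 at the start and C2 opposite P6 at the end, and no rearranged form was computed. How does the alkene lie at the start? At the start the alkene already lies in the plane of the other ligands, and the cost of turning it from an upright form is not counted. And what becomes of the aryl ring at the end? At the end the ring that moved is held side-on by Pd5, through C1 and a neighbouring carbon, drawn as two arrows.

Now let the distances tell the shape. Take the new bond first. C1-C4 passes from 2.70 Å before the step to 1.97 Å in the transition structure and to 1.52 Å after the step. What happens inside the alkene? C2-C4 goes from 1.35 Å before the step to 1.42 Å at the saddle point and to 1.52 Å after the step. And the bond from the metal to the aryl ring? Before the step Pd5-C1 is 2.04 Å, at the saddle point 2.13 Å. What of the carbon that leaves the metal? Pd5-C4 measures 2.36 Å in the transition structure, against 2.44 Å before the step and 2.78 Å after the step. And the carbon that stays? Pd5-C2 is 2.13 Å at the transition state and 2.07 Å after the step. What do the other ligands do? Pd5-P6 stands at 2.36 Å at the transition state, against 2.30 Å before the step and 2.45 Å after the step. Pd5-Br3 is 2.55 Å before the step, 2.49 Å at the saddle and 2.46 Å after the step. One angle completes the picture. The angle C1-Pd5-C2 is 105° before the step and 88° in the transition structure.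

Turn to the energies. OrbMol v2 aims to copy ωB97M-V/def2-TZVPD; a small network trained at that level on like steps corrected its electronic energies. What does the step cost, then? Gas-phase electronic energy is meant, counted from the starting form. You face a climb of 13.1 kcal/mol to the saddle point. A single initial conformer lies behind the barrier. And where do you land? The step ends 7.6 kcal/mol below its start. That leaves 20.7 kcal/mol for the reverse step.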